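Notes to self on a four-ring closure. The forecaster could see the two drawn structures, the list of bonds that change, the method and the medium. It could see no energy, no distance and no bond order from the calculation.

The open chain is `[H]/N=[C:5](\[N:6]=[CH:8]/C)[NH:1]N`. N1 bears a hydrogen and an amino group and is bonded to C5. C5 also bears the exocyclic imino group and is bonded to N6. N6 is doubly bonded to C8, and C8 bears a hydrogen and a methyl group. The closed form is `[H]/N=[C:5]1\[N-:6][C@H:8](C)[N@@H+:1]1N`. N1-C8 forms, so a ring of four atoms closes: N1, C5, N6 and C8. As drawn, N1 takes a formal positive charge and N6 a formal negative one, and C8-N6 drops to a single bond.

Now the forecast. The forecaster reasoned that N1 attacks C8 and that the electrons of the double bond get pushed onto N6. It expected the small ring to force a poor angle of approach onto the attacking nitrogen. The forecaster argued that separated charges with no surroundings to steady them should be costly, and that the conjugation of the open chain would be broken on closure. It mistakenly thought that C5 and its imino group could do little to take up the negative charge on N6, when in fact conjugation spreads that charge onto the imino nitrogen. The forecaster concluded that the step should cost a great deal of energy and that the barrier should be very high. For such a step the forecaster expected a late transition state, with C8 on its way to tetrahedral. The forecaster inferred that N1-C8 should be only somewhat longer than a finished single bond at that point.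

Geometry comes before energy in these notes. The calculation gives N1-C8 measuring 1.91 Å at the transition state, against N1-C8 measuring 1.56 Å at the product end of the path. On that distance: the blind forecast of 1.80 Å for N1-C8 at the transition state came out 0.11 Å too short, which counts as a hit. The saddle point carries a single imaginary frequency of 416i cm-1, and the path runs in one stage.

Next question: how far along are the bonds? A convention to fix: charges are IAO charges and bond orders are Wiberg bond orders in the IAO basis, at B3LYP-D3(BJ)/def2-SVP. The calculation gives N1-C8 with a bond order of 0.52 at the transition state, and N1-C8 has covered 60% of the way to its product bond order. Around the rest of the ring it gives C8-N6 with a bond order of 1.30, C5-N6 with a bond order of 1.30 and N1-C5 with a bond order of 0.86. On the position of the saddle point along the path: the blind forecast that the transition state would be late does not hold: this is a central transition state.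

Charges on the two atoms that join, for my own reference. For N1 the calculation gives a charge of -0.26 e on N1 at the reactant end of the path and a charge of -0.17 e on N1 at the transition state. For C8 it gives a charge of 0.07 e on C8 at the reactant end of the path and a charge of 0.19 e on C8 at the transition state.

Energies now, with the convention: what follows is electronic energy at ωB97M-V/def2-TZVP on geometries from B3LYP-D3(BJ)/def2-SVP in the gas phase wherever nothing else is named, with each barrier counted from the minimum at the reactant end of the path. Between the two ends the calculation finds a reaction energy in electronic energy between the minima at the two ends of the path at ωB97M-V/def2-TZVP//B3LYP-D3(BJ)/def2-SVP in the gas phase that comes to 35.9 kcal/mol. For the climb, two other methods on the same geometries give a 45.9 kcal/mol barrier in electronic energy above the minimum at the reactant end of the path at B3LYP-D3(BJ)/def2-SVP in the gas phase and a 47.7 kcal/mol barrier in electronic energy above the minimum at the reactant end of the path at M06-2X/def2-TZVP//B3LYP-D3(BJ)/def2-SVP in the gas phase. For the same climb the calculation then gives a 46.4 kcal/mol barrier in electronic energy above the minimum at the reactant end of the path at ωB97M-V/def2-TZVP//B3LYP-D3(BJ)/def2-SVP in the gas phase. On the barrier: the blind forecast of 45.0 kcal/mol for the barrier in electronic energy above the minimum at the reactant end of the path at ωB97M-V/def2-TZVP//B3LYP-D3(BJ)/def2-SVP in the gas phase came out 1.4 kcal/mol too low, which counts as a hit.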